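How far along its path does the transition state of this ring closure stand, and what does it cost you to reach it? Start with the drawing: `N#CC[C:3]#[N+:9][S-:1].C/[N:6]=[CH:7]/CC(F)F>>C[N:6]1[S:1][N:9]=[C:3](CC#N)[C@H:7]1CC(F)F`. As drawn, from left to right, this step is a 1,3-dipolar cycloaddition of a nitrile sulfide to an imine. This way round is computed here as a rival to the other one; whether partners of these two kinds take it in an experiment is not said here. Now sort out the atoms: partner A is `N#CC[C:3]#[N+:9][S-:1]`, which bears S1, C3 and N9, and partner B is `C/[N:6]=[CH:7]/CC(F)F`, which bears N6 and C7.

What must change? Two bonds form, C3-C7 and S1-N6. The product holds a five-membered ring. C7-N6 drops to a single bond. C3-N9 is drawn triple in partner A and double in the product. Now look at the neighbours. C3 carries a cyanomethyl group, C7 carries a difluoroethyl group, and N6 carries a methyl group. In partner A, N9 bears a formal plus charge and S1 a formal minus charge. That leaves you with some open questions. How far has each bond travelled at the saddle point? Which partner gives up electrons? What does it cost to bend each molecule into shape?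

Take the geometry. The optimised structure has 2.12 Å for C3-C7 and 2.61 Å for S1-N6 at the transition state. The finished ring has C3-C7 at 1.54 Å at the product end of the path and S1-N6 at 1.76 Å. And how far has each bond come? The charges are IAO charges and the bond orders are of Wiberg's kind, in the IAO basis, at B3LYP-D3(BJ)/def2-SVP. The saddle point has C3-C7 with a bond order of 0.35 at the transition state and S1-N6 with a bond order of 0.28. The two old multiple bonds stand at C3-N9 with a bond order of 2.09 and C7-N6 with a bond order of 1.59. In terms of progress, C3-C7 has made 37% of its change in bond order, and S1-N6 has made 30% of its change in bond order. So where on the path are you? The two forming bonds have made 33% of their change in bond order on average, and this is an early transition state. Is there an intermediate on the way? In the calculation, the path runs in one stage.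

Which way does charge go? Partner A has given up 0.06 e of charge at the transition state, and partner B has taken up 0.06 e of charge at the transition state. Watch S1, which starts with a charge of -0.11 e on S1 at the reactant end of the path and stands at a charge of 0.13 e on S1 at the transition state.

Now for the energies. The level is ωB97M-V/def2-TZVP//B3LYP-D3(BJ)/def2-SVP in the gas phase and the energies are given in electronic energy, unless something else is named; a barrier is counted from the complex of the two partners. What about the price of bending the partners? The 18.4 kcal/mol of electronic energy to distort partner A, the 10.3 kcal/mol of electronic energy to distort partner B and the electronic interaction energy of -23.1 kcal/mol between them add up to the barrier of 5.6 kcal/mol in electronic energy above the separated molecules at B3LYP-D3(BJ)/def2-SVP in the gas phase. And how high is the climb from the complex? The calculation arrives at a barrier in electronic energy above the complex of the two partners at ωB97M-V/def2-TZVP//B3LYP-D3(BJ)/def2-SVP in the gas phase that comes to 22.3 kcal/mol. Where does the step end, then? The ring closure finishes with a reaction energy of -33.4 kcal/mol in electronic energy between the minima at the two ends of the path at ωB97M-V/def2-TZVP//B3LYP-D3(BJ)/def2-SVP in the gas phase.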